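`CC[C:3](/[CH:1]=[N:5]/c1ccccc1)=[N+:9]=[N-:4]`

Start with what hangs on the atoms that have to join. C3 carries an ethyl group and the diazo group, with N9 bound to C3 and N4 bound to N9. Next to it stands C1, which bears a hydrogen and is double-bonded to N5, and N5 carries the phenyl ring. The reaction as drawn is `CC[C:3](/[CH:1]=[N:5]/c1ccccc1)=[N+:9]=[N-:4]>>CC[c:3]1[cH:1][n:5](-c2ccccc2)[n:4][n:9]1`.

As drawn, from left to right, this step is a ring closure of an alpha-diazoimine to a 1,2,3-triazole.

N5-N4 is the new bond. The ethyl group stays on C3 and the phenyl ring stays on N5. N5-C1, drawn double in the reactant, and C1-C3, drawn single there, both end up as ring bonds in the product. The product has a five-membered ring.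

How high is the climb to that ring? And when a chemist quotes "the barrier" of this one saddle point, how many different figures can that phrase stand for? What follows is electronic energy at ωB97M-V/def2-TZVP on geometries from B3LYP-D3(BJ)/def2-SVP in the gas phase, with each barrier counted from the minimum at the reactant end of the path, wherever nothing else is named.

In the calculation, the closure has a 9.0 kcal/mol barrier in electronic energy above the minimum at the reactant end of the path at ωB97M-V/def2-TZVP//B3LYP-D3(BJ)/def2-SVP in the gas phase. The zero-point term comes next, and with it the step shows an 8.8 kcal/mol barrier in electronic energy with zero-point energy above the minimum at the reactant end of the path at ωB97M-V/def2-TZVP//B3LYP-D3(BJ)/def2-SVP in the gas phase. Enthalpy is the next kind along, with an 8.2 kcal/mol barrier in enthalpy above the minimum at the reactant end of the path at ωB97M-V/def2-TZVP//B3LYP-D3(BJ)/def2-SVP in the gas phase.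

The free energy of activation is the gap in free energy between the saddle point and the starting minimum, at a given temperature and standard state.

For the ring closure, the harmonic treatment gives a 9.8 kcal/mol barrier in free energy (harmonic, 1 atm) above the minimum at the reactant end of the path at ωB97M-V/def2-TZVP//B3LYP-D3(BJ)/def2-SVP in the gas phase. Treating the low modes differently, the calculation arrives at a 9.5 kcal/mol barrier in free energy (low modes after Grimme, 1 atm) above the minimum at the reactant end of the path at ωB97M-V/def2-TZVP//B3LYP-D3(BJ)/def2-SVP in the gas phase. With the standard state changed, the harmonic figure stands as a 9.8 kcal/mol barrier in free energy (harmonic, 1 M) above the minimum at the reactant end of the path at ωB97M-V/def2-TZVP//B3LYP-D3(BJ)/def2-SVP in the gas phase. The same change of standard state, applied to the Grimme treatment, leaves the step with a 9.5 kcal/mol barrier in free energy (low modes after Grimme, 1 M) above the minimum at the reactant end of the path at ωB97M-V/def2-TZVP//B3LYP-D3(BJ)/def2-SVP in the gas phase.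

What about the level of theory, with the structures left as they are? With the saddle point and the minima on both sides kept as optimised at B3LYP-D3(BJ)/def2-SVP, the barrier in electronic energy above the minimum at the reactant end of the path in the gas phase comes to 6.9 kcal/mol at B3LYP-D3(BJ)/def2-SVP, 6.7 kcal/mol at B3LYP-D3(BJ)/6-31G(d), 9.8 kcal/mol at M06-2X/6-31G(d), 8.2 kcal/mol at PBE0-D3(BJ)/def2-TZVP and 9.0 kcal/mol at ωB97M-V/def2-TZVP. Each of the other levels can then be held against the level that made the geometries. To begin with, with B3LYP-D3(BJ)/def2-SVP as the reference, B3LYP-D3(BJ)/6-31G(d)//B3LYP-D3(BJ)/def2-SVP moves the barrier, counted from the minimum at the reactant end of the path, by no more than 0.2 kcal/mol, in electronic energy in the gas phase: the two values count as about the same. Then, with B3LYP-D3(BJ)/def2-SVP as the reference, M06-2X/6-31G(d)//B3LYP-D3(BJ)/def2-SVP gives a barrier, counted from the minimum at the reactant end of the path, that is 2.9 kcal/mol higher, in electronic energy in the gas phase. Finally, with B3LYP-D3(BJ)/def2-SVP as the reference, PBE0-D3(BJ)/def2-TZVP//B3LYP-D3(BJ)/def2-SVP gives a barrier, counted from the minimum at the reactant end of the path, that is 1.3 kcal/mol higher, in electronic energy in the gas phase.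

Where does the step lead, once the ring has closed?

The step has a -20.8 kcal/mol reaction energy in electronic energy between the minima at the two ends of the path at B3LYP-D3(BJ)/def2-SVP in the gas phase.

The closure shows a -25.9 kcal/mol reaction energy in electronic energy between the minima at the two ends of the path at ωB97M-V/def2-TZVP//B3LYP-D3(BJ)/def2-SVP in the gas phase.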